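The forecaster thought at once of a ring closure in which both new bonds would form in a single step. The structures allow that reading to be checked atom by atom. The reaction is `N#Cc1ccc([N:4]=[N+:7]=[N-:3])cc1.COC[CH:2]=[CH2:6]>>COC[C@@H:2]1[N:3]=[N:7][N:4](c2ccc(C#N)cc2)[CH2:6]1`, and partner A is `N#Cc1ccc([N:4]=[N+:7]=[N-:3])cc1`, which bears N3, N4 and N7, and partner B is `[CH2:6]=[CH:2]COC`, which bears C2 and C6. N4 carries the aryl ring with its cyano group, N7 is the middle nitrogen, N3 is the chain end. C6 is the unsubstituted methylene end of the double bond, and C2 carries the methoxymethyl group. In the product N4-C6 forms and N3-C2 forms, so the five reacting atoms close a ring of five.

What did the forecaster make of the two ends? The forecaster reasoned that the cyano group should pull electron density out of the azide and that the empty orbital of the azide would then meet the filled orbital of the alkene. The forecaster argued that C6 was the open end and, mistakenly, that the aryl-bearing nitrogen should have the larger share in that accepting orbital, which in an azide is in fact larger on the terminal nitrogen, N3. It therefore expected the contact at the methylene end to be the shorter of the two at the saddle point, and the contact next to the methoxymethyl group was expected to be clearly longer. On the height of the climb, the forecaster reasoned that neither partner would bring special activation, and that the binding in the complex and the cost of ordering two molecules should be added on top. On the look of the saddle point, the forecaster pictured a bent azide and a partly pyramidal alkene beside two stretched contacts, and it concluded that the transition state would be central.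

What has to be known before anything else? The shape of the path: the path runs in one stage. Next, how close have the ends come? At the methylene end the calculation gives N4-C6 measuring 2.17 Å at the transition state, and the forecast of 2.15 Å for N4-C6 came out 0.02 Å too short, which counts as a hit. At the substituted carbon the calculation gives N3-C2 measuring 2.14 Å, and the forecast of 2.30 Å for N3-C2 came out 0.16 Å too long. The ring itself ends with N4-C6 measuring 1.46 Å at the product end of the path and N3-C2 measuring 1.49 Å.

Lengths alone leave open how much bonding is there. A convention is needed for that: by bond order is meant the Wiberg bond order in the IAO basis, by charge the IAO charge, at B3LYP-D3(BJ)/def2-SVP. By this count the calculation finds that N4-C6 has covered 32% of the way to its product bond order at the transition state and that N3-C2 has covered 36% of the way to its product bond order. Within partner A and partner B the calculation gives N4-N7 with a bond order of 1.37, N7-N3 with a bond order of 2.12 and C6-C2 with a bond order of 1.56. On the place of the saddle point along the path: the blind forecast that the transition state would be central does not hold: the transition state is early.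

Which way does charge move between the partners? According to the calculation, partner A has taken up 0.09 e of charge at the transition state.

How high is the climb? A convention comes before the energy: the level is ωB97M-V/def2-TZVP//B3LYP-D3(BJ)/def2-SVP in the gas phase and the energies are given in free energy (low modes after Grimme, 1 atm), unless something else is named; a barrier is counted from the complex of the two partners. The calculation gives a barrier in free energy (low modes after Grimme, 1 atm) above the complex of the two partners at ωB97M-V/def2-TZVP//B3LYP-D3(BJ)/def2-SVP in the gas phase that comes to 24.7 kcal/mol, and the blind forecast of 27.0 kcal/mol for the barrier in free energy (low modes after Grimme, 1 atm) above the complex of the two partners at ωB97M-V/def2-TZVP//B3LYP-D3(BJ)/def2-SVP in the gas phase came out 2.3 kcal/mol too high.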